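Which bonds change when this bicyclic ester gives up its two-carbon bridge, and what barrier does the step have? As drawn in `COC(=O)[C@:3]12O[C@H:9]([CH:7]=[CH:4]1)[C:8](C(F)(F)F)=[C:1]2C(F)(F)F>>COC(=O)[c:3]1o[cH:9][c:8](C(F)(F)F)[c:1]1C(F)(F)F.[CH:4]#[CH:7]`, C3 carries the methyl ester group, C1 and C8 each carry a trifluoromethyl group, and C4, C7 and C9 each carry one hydrogen. As drawn, from left to right, this step is a retro-Diels-Alder loss of an alkyne from a 7-oxanorbornadiene to a furan. C3 and C9 are the two bridgeheads of the reactant, and three bridges link them: the oxygen atom, the double bond C7-C4, and the double bond C1-C8, with C4 and C1 attached to C3 and with C7 and C8 attached to C9. The oxygen bridge with C3, C1, C8 and C9 makes a five-membered ring, and the same oxygen with C3, C4, C7 and C9 makes a second one. C3 bears no hydrogen; its four neighbours are the ester carbon, the oxygen, C4 and C1. Two bonds break, C3-C4 and C9-C7, each a single bond from a bridgehead to the hydrogen-bearing bridge. C7-C4 rises to a triple bond, and these two carbons leave as ethyne, each keeping its hydrogen. In the remaining five-membered ring, C3-C1 rises to a double bond, C8-C9 rises to a double bond, and C1-C8 drops to a single bond. The new ring is the furan, closed through the oxygen, with C3 bearing the ester group, C9 its hydrogen, and C1 and C8 their trifluoromethyl groups side by side. The oxygen stays bonded to C3 and to C9, and the ester and trifluoromethyl groups stay on their carbons. The geometries come from B3LYP-D3(BJ)/def2-SVP; the barriers, electronic energies in the gas phase, count from the reactant at its lowest located minimum. At B3LYP-D3(BJ)/def2-SVP this step's barrier is 34.3 kcal/mol, at B3LYP-D3(BJ)/def2-TZVP 33.0 kcal/mol: a move by -1.3 kcal/mol. Eight of ten of the 193 steps of its class computed alike show a move between -2.4 kcal/mol and -1.2 kcal/mol, with a median of -1.6 kcal/mol: this step lies inside that span. Add the class's median to a barrier at B3LYP-D3(BJ)/def2-SVP: in eight of ten or more of these steps the sum lay within 0.8 kcal/mol of the barrier at B3LYP-D3(BJ)/def2-TZVP; on a next step of the class allow for as much. For this step the sum is 32.7 kcal/mol and the barrier at B3LYP-D3(BJ)/def2-TZVP 33.0 kcal/mol: 0.3 kcal/mol apart, within the allowance; without the median added the miss is 1.3 kcal/mol; this step is itself among the 193 steps counted.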